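Notes to self on this step: `C/[CH:3]=[CH:7]/C(/C=C/C=C\C=C)=O.[CH:2]1C[CH:8]=[CH:6][CH:4]=1.C1C(CCCC1)NC(=S)Nc1cc(C(F)(F)F)cc(C(F)(F)F)c1>>[C@H:7]1(C(/C=C/C=C\C=C)=O)[C@@H:3]([C@H:2]2C[C@@H:8]1[CH:6]=[CH:4]2)C.c1c(cc(cc1NC(NC1CCCCC1)=S)C(F)(F)F)C(F)(F)F`.

The forecaster thought the carbonyl group would polarise the reacting alkene, with C3 as the electrophilic end. C3 should carry the largest coefficient in the lowest empty orbital, and C7 should be the less electrophilic carbon. The C3-C2 bond was therefore expected to run ahead of the C7-C8 bond. The forecaster reasoned that the aryl cyclohexyl thiourea would stay intact and bind the carbonyl oxygen. That binding should increase the polarisation and lower the acceptor orbital. Greater asynchrony should result, with some charge moving from the diene to the enone. The methyl group on C3 was expected to work against this, since it would donate electron density into that carbon. The forecaster concluded that the asynchrony would be clear but not extreme. The forecaster guessed a length for each forming bond, with the longer one for C7-C8.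

For the barrier, the forecaster reasoned that the cyclopentadiene would be a very reactive, pre-organised diene. Binding at the oxygen should bring the barrier down, and the methyl group should push it up by a similar or slightly smaller amount. The forecaster reasoned that the stabilisation of the bound reactants would be left out of the count. The forecaster guessed one value from these arguments.

The reaction is a Diels-Alder reaction of an unsaturated carbonyl compound with a thiourea beside it.

The neural network potential OrbMol v2 provided energies and geometries. The potential aims to copy ωB97M-V with def2-TZVPD. A small network taught on related steps at the potential's target DFT level corrected both geometries and energies.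

On energies, barriers are counted from the minimum on the reactant side, as gas-phase electronic energy; at the reactant end the molecules form one complex.

For this step the computation yields a barrier that comes to 17.3 kcal/mol. The blind forecast of 13.0 kcal/mol for the barrier ended up 4.3 kcal/mol too low. A single conformer and arrangement of the partners was followed, and a lower one is not ruled out.

The step as a whole has an energy change of -20.5 kcal/mol between the path's two minima, with the products together as one complex.

Now the bonds themselves. In the drawn product, C3 bears the methyl group and is bonded to C2, while C7 bears the carbonyl carbon and is bonded to C8. C2 and C8 are also joined through the methylene carbon of the cyclopentadiene. C7-C3, C2-C4 and C6-C8 drop to single bonds, and C4-C6 rises to a double bond. The aryl cyclohexyl thiourea is drawn the same on both sides, and so is the unsaturated chain on the far side of the ketone.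

The Wiberg bond orders are those of GFN2-xTB.

The two forming bonds show C3-C2 with a bond order of 0.42 in the transition structure and C7-C8 with a bond order of 0.21. The reacting alkene has C7-C3 with a bond order of 1.41. The diene carbons have C2-C4 with a bond order of 1.39, C4-C6 with a bond order of 1.40 and C6-C8 with a bond order of 1.51.

Distances next. C3-C2 shows C3-C2 of length 1.56 Å at the path's end and a C3-C2 distance of 2.04 Å at the saddle point. The guess of 2.12 Å for C3-C2 turned out 0.08 Å too long. C7-C8 has C7-C8 measuring 1.58 Å at the path's product end and a C7-C8 distance of 2.43 Å in the transition state. The forecast of 2.52 Å for C7-C8 lay 0.09 Å too long. Not drawn is a hydrogen bond at all three points, from a hydrogen on nitrogen of the aryl cyclohexyl thiourea to a carbonyl oxygen. The drawing leaves out a hydrogen bond from another hydrogen on nitrogen of the aryl cyclohexyl thiourea to a carbonyl oxygen, present at all three points. The carbonyl group on the alkene lies away from the diene (exo), and the other approach is not told here.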